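Student: In `CC(=O)Oc1ccc(/[C:1](=[N:7]\C)[N:5]=[N+:9]=[N-:3])cc1>>CC(=O)Oc1ccc(-[c:1]2[n:7](C)[n:3][n:9][n:5]2)cc1`, how high is the barrier, and what does the transition state look like?

Tutor: The forecaster pictured the lone pair on N7 swinging onto N3. It reasoned that the azide chain N5, N9, N3 would bend away from a straight line during that motion.

As drawn, from left to right, this step is an azide-tetrazole ring closure.

Start with what the drawing gives you. C1 carries the aryl ring and a double bond to N7, and N7 carries the methyl group. C1 is also joined to N5, the start of the azide chain that ends at N3. The aryl ring also bears an ester group. The one bond that forms is N7-N3. The product ring has five atoms, one carbon and four nitrogens.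

The forecaster reasoned that six electrons would be redistributed around the forming ring. It thought that N3 would act as the electrophilic end of the chain. It judged the imine nitrogen a moderately good nucleophile. The ester group was expected to sit too far away to change the barrier much. The forecaster drew its figure for the barrier from that picture.

For the transition state, the forecaster reasoned that N7-N3 should lie roughly midway between the open-chain separation and the final ring bond. It expected the azide to be noticeably bent by then. It judged the transition state central because the product should be quite stable and bending the azide should cost real distortion.

Now to the calculation, and to the energies: barriers are counted from the reactant at its lowest located minimum; unless something else is named they are given in free energy (low modes after Grimme, 1 M), in the gas phase, at ωB97M-V/def2-TZVP//B3LYP-D3(BJ)/def2-SVP. The climb from `C/N=C(/N=[N+]=[N-])c1ccc(OC(C)=O)cc1` comes out as a barrier in free energy (low modes after Grimme, 1 M) above the reactant at its lowest located minimum at ωB97M-V/def2-TZVP//B3LYP-D3(BJ)/def2-SVP in the gas phase that comes to 14.0 kcal/mol. The blind forecast of 18.0 kcal/mol for the barrier in free energy (low modes after Grimme, 1 M) above the reactant at its lowest located minimum at ωB97M-V/def2-TZVP//B3LYP-D3(BJ)/def2-SVP in the gas phase was 4.0 kcal/mol too high.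

For the whole step to `CC(=O)Oc1ccc(-c2nnnn2C)cc1`, the calculation gives a -21.0 kcal/mol reaction energy in free energy (low modes after Grimme, 1 M) between the separate, relaxed molecules of the two sides at ωB97M-V/def2-TZVP//B3LYP-D3(BJ)/def2-SVP in the gas phase. The saddle point has a single imaginary frequency of 283i cm-1, and along the path the bonds change in one stage.

Next, the geometry of the new bond. The optimised saddle point has an N7-N3 distance of 2.20 Å at the transition state. The forecast of 1.95 Å for N7-N3 was 0.25 Å too short. The finished ring has an N7-N3 distance of 1.35 Å at the product end of the path.

How far have the bonds come at the saddle point? Here bond orders are Wiberg bond orders in the IAO basis and charges are IAO charges, at B3LYP-D3(BJ)/def2-SVP. The computed structure shows a bond order of 0.32 for N7-N3 at the transition state, beside a bond order of 1.08 for C1-N5. The remaining two bonds stand at a bond order of 1.73 for N7-C1 and a bond order of 2.21 for N9-N3.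

The two ends of the new bond can be followed by their charges. N7 carries -0.32 e on N7 at the reactant end of the path, and -0.25 e on N7 at the transition state. N3 carries -0.13 e on N3 at the reactant end of the path, and -0.08 e on N3 at the transition state.

N7-N3 has covered 23% of the way to its product bond order. The blind forecast that the transition state would be central does not hold: this is an early transition state.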